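Student: Which bonds change in this reaction, and how high is its barrier?

Tutor: Let us take it slowly and start at the reactant end of the path, with both molecules as drawn: `C/[N+:7]([O-:2])=[CH:3]/c1ccc(F)cc1.c1cc([C:8]#[CH:9])co1>>C[N:7]1[O:2][CH:9]=[C:8](c2ccoc2)[C@H:3]1c1ccc(F)cc1`. The step drawn here, read from left to right, is a 1,3-dipolar cycloaddition of a nitrone to an alkyne.

Read the left side atom by atom. One molecule is `C/[N+:7]([O-:2])=[CH:3]/c1ccc(F)cc1`. Its N7 carries a methyl group and O2, and N7 is double-bonded to C3. N7 bears a formal positive charge and O2 a formal negative one. C3 holds one hydrogen and a fluorinated benzene ring. The other molecule is `c1cc([C:8]#[CH:9])co1`. Its C8 and C9 share a triple bond. C9 carries one hydrogen at the end of the chain, and C8 is joined to a furan ring.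

Now read the right side, `C[N:7]1[O:2][CH:9]=[C:8](c2ccoc2)[C@H:3]1c1ccc(F)cc1`. Here C3 is bonded to C8 and O2 is bonded to C9, so two bonds form. N7 stays bonded to O2, to C3 and to the methyl group. The product holds a five-membered ring with one nitrogen, one oxygen and three carbons. C3-N7 drops to a single bond, and C8-C9 drops to a double bond. The furan ring and the fluorinated benzene ring stay as drawn.

With the structures read, we can put numbers on the path. For everything that comes next, what follows is electronic energy at B3LYP-D3(BJ)/def2-SVP in the gas phase, with each barrier counted from the complex of the two partners, wherever nothing else is named. Likewise, charges are IAO charges and bond orders are Wiberg bond orders in the IAO basis.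

Watch C3 and C8, and O2 and C9, the atoms of the two new bonds: once 1% of the stretch of the path in which the bonds change lies behind, the electronic energy at B3LYP-D3(BJ)/def2-SVP in the gas phase has come to 9.2 kcal/mol above the complex of the two partners; C3-C8 measures 2.73 Å (bond order 0.04), O2-C9 measures 2.37 Å (0.08).

Where does the transition state lie? The transition state lies at 41% of the stretch of the path in which the bonds change.

How high is that saddle point? The calculation finds a 20.0 kcal/mol barrier above the complex of the two partners, in electronic energy at B3LYP-D3(BJ)/def2-SVP in the gas phase. Beside it stands a 22.7 kcal/mol barrier above the complex of the two partners, in electronic energy at ωB97M-V/def2-TZVP//B3LYP-D3(BJ)/def2-SVP in the gas phase.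

How far have the two forming bonds changed at the transition state? At the transition state the two forming bonds stand, on average, at 34% of their change in bond order; under 40% counts as early and over 60% as late, so it is early; the per cent of the stretch measures something else, the place on the way.

The path has a single stage.

Now look at C3 and C8, and at O2 and C9, once more: once 50% of the stretch of the path in which the bonds change lies behind, the electronic energy at B3LYP-D3(BJ)/def2-SVP in the gas phase has come to 18.5 kcal/mol above the complex of the two partners; C3-C8 measures 2.19 Å (bond order 0.40), O2-C9 measures 1.83 Å (0.56).

From the point at 50% of that stretch the energy has 53.8 kcal/mol yet to fall to the minimum at the product end of the path. The step has a -35.3 kcal/mol reaction energy between the minima at the two ends of the path, in electronic energy at B3LYP-D3(BJ)/def2-SVP in the gas phase.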